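`CC(=O)O[C:7]1=[CH:2][CH2:3][C:4](=O)[O:1][C@@H:5]1C`

What has to be broken at C3-C4 and C5-O1, and what has to be made, in `CC(=O)O[C:7]1=[CH:2][CH2:3][C:4](=O)[O:1][C@@H:5]1C>>CC(=O)O/[C:7]([CH:2]=[CH2:3])=[CH:5]\C.O=[C:4]=[O:1]`?

The step drawn here, read from left to right, is a retro-hetero-Diels-Alder loss of carbon dioxide from a 3,6-dihydro-2-pyranone to a diene.

What is the reactant? `CC(=O)O[C:7]1=[CH:2][CH2:3][C:4](=O)[O:1][C@@H:5]1C` is a lactone, a six-membered ring of five carbons and one oxygen. C4 carries the carbonyl oxygen and is bonded to the ring oxygen O1.

What sits at the other ring atoms? C3 is a methylene group between C2 and C4. C2 bears one hydrogen and is double-bonded to C7. C7 bears the acetoxy group through its oxygen. C5 joins C7 to O1 and bears one hydrogen and the methyl group, and it is a stereocentre as drawn.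

Which bonds change? C3-C4 and C5-O1 break, and the ring opens at both. No two atoms that stand apart in the reactant become bonded. C3-C2 rises to a double bond, C7-C5 rises to a double bond, and C2-C7 drops to a single bond. O1-C4 rises to a double bond.

What comes out? C4 leaves with its two oxygens as carbon dioxide, `O=C=O`. The other product, `[CH2:3]=[CH:2]/[C:7](=[CH:5]/C)OC(C)=O`, is the diene, with the chain C3, C2, C7, C5: a methylene end at C3, the acetoxy group on C7 and the methyl group on C5.

All barriers rest on electronic energies from B3LYP-D3(BJ)/def2-SVP; the geometries are those optimised in the gas phase, and a solvent model enters by single-point energies on them; every barrier is taken from the reactant at its lowest located minimum.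

This step has a barrier of 36.3 kcal/mol in the gas phase and one of 33.1 kcal/mol in a conductor-like polarizable continuum model of acetonitrile: the change of medium shifts the barrier by -3.2 kcal/mol.

Taking the 493 counted steps of the class together, a median shift of -2.4 kcal/mol is found, and a span of -4.2 kcal/mol to -0.8 kcal/mol for eight of ten; this step, itself counted, lies within that span.

As for a further step of this class, the class's rule gives that step's barrier in the conductor-like model of acetonitrile as the one in the gas phase less 2.4 kcal/mol, the margin being 1.8 kcal/mol (so far does the span reach from its median); the margin is on the shift alone, not on how true the continuum model is; the margin of this class is larger than half of its median shift (1.8 kcal/mol against 2.4 kcal/mol): in eight of ten counted steps the barrier shifts the same way, by -4.2 kcal/mol at one end and -0.8 kcal/mol at the other.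

This step's barrier by the rule is 36.3 kcal/mol less 2.4 kcal/mol, which is 33.9 kcal/mol; the barrier computed in the conductor-like model of acetonitrile is 33.1 kcal/mol, a distance of 0.8 kcal/mol, inside the margin; had nothing been taken off, 3.2 kcal/mol would lie between the two.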